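In `C/[N:2]=[N+:5](/[NH-:7])[CH:3]=O>>C/[N:2]=[N:5]/[NH:7][CH:3]=O`, the new bond N7-C3 forms. The bond C3-N5 breaks in the same step. Steps of two public data sets, computed anew, with the same pattern of forming, breaking and order-changing bonds between the same elements make up its class. The reactant is one molecule, neutral overall, built on a chain of three nitrogen atoms, N2, N5 and N7. Two neighbours in that chain carry formal charges of opposite sign: N5 bears the positive charge and N7 the negative one. N5 stands at the centre of the chain and has three neighbours as drawn: N2 through a double bond, N7 through a single bond, and C3 through a single bond. N2 bears a methyl group in addition to its bond to N5, and that group stays on N2 in this step. N7 bears one hydrogen, and N5 is its one other neighbour. C3 is the carbon of a formyl group: it bears one hydrogen and a doubly bonded oxygen, and both stay on C3 throughout. The methyl group on N2 and the atom N7 on N5 are drawn on opposite sides of the double bond, in the reactant and in the product alike. The bond between N2 and N5 is drawn double on both sides of the reaction. One molecule stands on each side, and the two are isomers. In the product, N7 bears the formyl group beside its hydrogen, N5 has N2 and N7 as its two neighbours, and the structure is drawn free of formal charges. Geometries from B3LYP-D3(BJ)/def2-SVP; on them electronic energies in the gas phase, barriers from the minimum at the reactant end of the path. The barrier of this step: 17.9 kcal/mol at B3LYP/def2-SVP; 18.8 kcal/mol at B3LYP-D3(BJ)/def2-SVP; the move, +0.9 kcal/mol. The 59 steps of its class computed alike show +0.3 kcal/mol in the median for that change, eight of ten between -0.6 kcal/mol and +0.7 kcal/mol: this step lies over the upper end of that span. The class's median move, +0.3 kcal/mol, is small: what counts on a next step of this class computed alike is the allowance: the barrier at B3LYP/def2-SVP with the median added came within 0.9 kcal/mol of the barrier at B3LYP-D3(BJ)/def2-SVP in eight of ten or more of these steps. For this step too the sum came within the allowance: 18.2 kcal/mol, 0.6 kcal/mol from its barrier at B3LYP-D3(BJ)/def2-SVP; that allowance is the span's longer side: a step can lie beyond the nearer end of the span and within the allowance; with nothing added the two barriers lie 0.9 kcal/mol apart; this step is itself among the 59 steps counted.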